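The ring in which the bonds change is where I start, and I write the step out: `C[C:4]([CH:7]=[CH2:8])=[CH2:2].O=C1C=CC(=O)[CH:6]=[C:5]1Br>>C[C:4]1=[CH:7][CH2:8][C@:5]2(Br)C(=O)C=CC(=O)[C@@H:6]2[CH2:2]1`. At the saddle point the reacting atoms form a ring of six atoms: C2, C4, C7, C8, C5 and C6. The transition state is exo.

Now I read the two partners. In `[CH2:8]=[CH:7][C:4](=[CH2:2])C` the chain runs C2, C4, C7, C8, with double bonds at C4-C2 and C8-C7. A methyl group sits on C4. In `O=C1C=CC(=O)[C:5](Br)=[CH:6]1` the double bond C5-C6 lies in a ring with two carbonyl groups. C5 carries the bromine and C6 a hydrogen.

Two bonds form: C8-C5 and C2-C6. C5-C6 drops to a single bond. C8-C7 and C4-C2 drop to single bonds as well. C7-C4 rises to a double bond. In the product C5 still carries the bromine, and C6 its hydrogen.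

The step drawn here, read from left to right, is a Diels-Alder reaction.

I fix the geometries next. The saddle point and the minima on both sides were optimised at B3LYP-D3(BJ)/def2-SVP. Every other level is a single point on these geometries. How high is the barrier at the geometry's own level? What do the other levels give for this saddle point? How far apart do they stand?

I need energies now. What follows is electronic energy at B3LYP-D3(BJ)/def2-SVP in the gas phase wherever nothing else is named, with each barrier counted from the separated molecules. The step faces a 9.9 kcal/mol barrier in electronic energy above the separated molecules at B3LYP-D3(BJ)/def2-SVP in the gas phase. I turn to the single points and take the older name on the list of levels. The calculation assigns the step a 22.3 kcal/mol barrier in electronic energy above the separated molecules at B3LYP/6-31G(d)//B3LYP-D3(BJ)/def2-SVP in the gas phase. I go on to the remaining level. Here the step faces a 7.8 kcal/mol barrier in electronic energy above the separated molecules at PBE0-D3(BJ)/def2-SVP//B3LYP-D3(BJ)/def2-SVP in the gas phase.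

Now the two ends of the step, with the levels in the same order. What does each level give for the reaction energy? I begin at the geometry's own level, where the step has a -45.9 kcal/mol reaction energy in electronic energy between the separate, relaxed molecules of the two sides at B3LYP-D3(BJ)/def2-SVP in the gas phase. Next comes a -34.0 kcal/mol reaction energy in electronic energy between the separate, relaxed molecules of the two sides at B3LYP/6-31G(d)//B3LYP-D3(BJ)/def2-SVP in the gas phase. Then comes a -56.0 kcal/mol reaction energy in electronic energy between the separate, relaxed molecules of the two sides at PBE0-D3(BJ)/def2-SVP//B3LYP-D3(BJ)/def2-SVP in the gas phase.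

That leaves the shifts of the barrier, each taken against the geometry's own level. I keep the order. Going from B3LYP-D3(BJ)/def2-SVP to B3LYP/6-31G(d)//B3LYP-D3(BJ)/def2-SVP, in electronic energy in the gas phase, raises the barrier, counted from the separated molecules, by 12.4 kcal/mol. One single point remains. Going from B3LYP-D3(BJ)/def2-SVP to PBE0-D3(BJ)/def2-SVP//B3LYP-D3(BJ)/def2-SVP, in electronic energy in the gas phase, lowers the barrier, counted from the separated molecules, by 2.1 kcal/mol.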